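What do people mean by "the barrier" of a step, when several different numbers get quoted for it?

Let's take it slowly, and begin with the drawing itself: `CCO[C@H:7]1[CH2:5][CH:1]=[N:8]1>>CCO/[CH:7]=[N:8]\[CH:1]=[CH2:5]`. The reactant is a four-membered ring. Its ring atoms are C1, C5, C7 and N8. The ethoxy group sits on C7, which also carries one hydrogen and is bonded to N8 and to C5. C5 is a methylene carbon between C7 and C1, and C1 and N8 share the double bond of the ring. The step drawn here, read from left to right, is a four-electron ring opening of a 1-azetine. Reading across the arrow, C5-C7 breaks. C5-C1 rises to a double bond, N8-C7 rises to a double bond, and C1-N8 drops to a single bond.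

One saddle point stands between these two structures, and your question splits into three. How high is it? From where is that height counted? How does the figure move when the energy is worked out by another method on the same structures?

The level is ωB97M-V/def2-TZVP//B3LYP-D3(BJ)/def2-SVP in the gas phase and the energies are given in electronic energy, unless something else is named; a barrier is counted from the reactant at its lowest located minimum. For this ring to open, the calculation gives a 40.7 kcal/mol barrier in electronic energy above the reactant at its lowest located minimum at ωB97M-V/def2-TZVP//B3LYP-D3(BJ)/def2-SVP in the gas phase.

Now the starting point. The reactant at its lowest located minimum is one place to count from, and it is the one we just used. The minimum at the reactant end of the path is a starting point of its own. Counted from there, the climb comes out as a 38.5 kcal/mol barrier in electronic energy above the minimum at the reactant end of the path at ωB97M-V/def2-TZVP//B3LYP-D3(BJ)/def2-SVP in the gas phase. Both figures belong to the same saddle point, and each is correct for its own starting point.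

Next, keep the geometries and change the level of theory. Keeping the structures of the saddle point and of the minima on both sides as B3LYP-D3(BJ)/def2-SVP gave them, the barrier in electronic energy above the reactant at its lowest located minimum in the gas phase is 36.9 kcal/mol at B3LYP-D3(BJ)/def2-SVP, 35.9 kcal/mol at B3LYP-D3(BJ)/def2-TZVP, 41.7 kcal/mol at ωB97X-D/6-311+G(d,p) and 40.7 kcal/mol at ωB97M-V/def2-TZVP. One pair from that series can also be put as a shift: set against B3LYP-D3(BJ)/def2-SVP, ωB97X-D/6-311+G(d,p)//B3LYP-D3(BJ)/def2-SVP raises the barrier, counted from the reactant at its lowest located minimum, by 4.8 kcal/mol, both in electronic energy in the gas phase.

Finally, where does the step lead? It ends at the open chain `[CH2:5]=[CH:1]/[N:8]=[CH:7]\OCC`, with the ethoxy group still on C7 and C5 as the methylene end. The step has a -9.6 kcal/mol reaction energy in electronic energy between the minima at the two ends of the path at ωB97M-V/def2-TZVP//B3LYP-D3(BJ)/def2-SVP in the gas phase. The path has a -15.9 kcal/mol reaction energy in electronic energy between the minima at the two ends of the path at B3LYP-D3(BJ)/def2-SVP in the gas phase.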